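How far along its path does the saddle point of this step lie, and does the step go with the others of its class?

Let us start with the drawing: `CC[C@@H:8](C)[C:9](=O)[N:4]=[N+:1]=[N-:2]>>CC[C@@H:8](C)[N:4]=[C:9]=O.[N:1]#[N:2]`.

On the left stands a single molecule, `CC[C@@H:8](C)[C:9](=O)[N:4]=[N+:1]=[N-:2]`, an acyl azide. Take the reacting atoms one at a time. C9 is a carbonyl carbon: it bears a doubly bonded oxygen and has two single bonds, one to C8 and one to N4. C8 is a saturated carbon. Besides C9 it bears an ethyl group, a methyl group and one hydrogen, so the group on the carbonyl carbon is a sec-butyl group, and C8 is a stereocentre, drawn with a defined configuration. N4 opens a chain of three nitrogens, N4, N1 and N2, drawn with a double bond between N4 and N1 and another between N1 and N2. N1 carries a formal positive charge and N2 a formal negative charge. On the right stand two molecules: `CC[C@@H](C)N=C=O`, an isocyanate, and `N#N`, dinitrogen.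

The step drawn here, read from left to right, is a Curtius rearrangement.

Now go through the two sides atom by atom. One bond forms, C8-N4, and two bonds break, C8-C9 and N4-N1. The sec-butyl group is therefore attached through C8 to the carbonyl carbon on the left and through the same atom to N4 on the right. Its ethyl group, its methyl group and its hydrogen stay on C8 throughout, and C8 has the same stereo mark on both sides, with N4 written in the position that C9 held. C9-N4, a single bond on the left, rises to a double bond. C9 holds on to its oxygen, so in the product it stands between N4 and that oxygen, with a double bond to each. N4 now has C8 and C9 as its two neighbours. With N4-N1 gone, N1 and N2 leave as a molecule of their own, and N1-N2, drawn double on the left, is drawn triple on the right. The formal charges on N1 and N2 are gone as well: neither product carries one. All of these changes belong to the one step drawn.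

A bond's progress is the share made of its change in Wiberg bond order from end to end of the path; the energies, electronic, in the gas phase, at B3LYP-D3(BJ)/def2-SVP, count from the minimum at the reactant end of the path. The step has a barrier of 34.0 kcal/mol and a reaction energy of -47.2 kcal/mol. The saddle point in numbers: C8-N4 2.20 Å (bond order 0.15), C8-C9 1.60 Å (bond order 0.76) and N4-N1 1.79 Å (bond order 0.49). There the three forming and breaking bonds have come 34% of their way on the mean; in its class, 165 steps computed alike, the median is 35% and eight of ten lie between 33% and 36%: this step lies at the lower edge of that span, within a point of its end. Of these steps the half with a reaction energy of -47.7 kcal/mol or under has its saddle points at a median of 35%, the other half at 35%: within a point of each other: in this class the two halves do not part; this step is of the less downhill half. Beside two other classes computed alike, from the most downhill on, each with its median reaction energy and the median of how far the bonds have come at its saddle points: this step's own class, 165 steps: -47.7 kcal/mol, 35%; 43 steps of the kind a retro-Diels-Alder loss of an alkene from a bicyclooctadiene to an arene: -10.3 kcal/mol, 50%; 34 steps of the kind a Nazarov cyclisation: -2.8 kcal/mol, 45%. On a next step of this step's class allow for 2 points to either side of the class's median: eight of ten or more of its steps lie within that. On the same geometries the more reliable ωB97M-V/def2-TZVP gives this step a barrier of 26.1 kcal/mol and a reaction energy of -55.0 kcal/mol. At ωB97M-V/def2-TZVP the median reaction energy for this step's class would be about -56 kcal/mol in place of -47.7 kcal/mol.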